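`FC(F)(F)C[C@@:4]1([Cl:7])[N:8]=[N:6]1`

C4, the ring carbon of `FC(F)(F)C[C:4]1([Cl:7])[N:8]=[N:6]1`, bears a chlorine atom, Cl7, and a methylene group; the trifluoromethyl group on that methylene carbon lies two bonds from C4. The step as drawn is `FC(F)(F)C[C@@:4]1([Cl:7])[N:8]=[N:6]1>>FC(F)(F)C[C:4][Cl:7].[N:8]#[N:6]`. The step drawn here, read from left to right, is a loss of dinitrogen from a diazirine to a carbene. The reactant side holds one molecule, with a three-membered ring. N6 and N8, the other two ring members, share a double bond and carry no substituent. The product side holds two molecules, the carbene `FC(F)(F)C[C:4][Cl:7]` and dinitrogen `[N:8]#[N:6]`. Two bonds break, C4-N8 and C4-N6, and with them the ring is gone. N8-N6 rises to a triple bond, the sole bond of the dinitrogen molecule. No bond forms between atoms that were apart in the reactant. C4 holds two bonds in the carbene, where it held four in the reactant. No atom on either side bears a formal charge. Energies, geometries and harmonic frequencies alike come from B3LYP-D3(BJ)/def2-SVP, gas phase; for both reaction energies the reactant side's energy is taken off the product side's: a difference between the separate, relaxed molecules of the two sides; the class is one in which one molecule becomes two. In electronic energy the reaction energy is 15.6 kcal/mol, with zero-point energy 11.4 kcal/mol: this step's correction comes to -4.2 kcal/mol. Every vibration keeps some energy even at absolute zero, its zero-point energy; one molecule ends as two, so some vibrations have turned into free motion, and the product side holds less zero-point energy. Whatever the class, over 8,144 computed steps in which one molecule becomes two, the largest with 24 non-hydrogen atoms, the corrections centre on a median of -3.8 kcal/mol, with four in five between -5.0 kcal/mol and -2.4 kcal/mol; where no class is known, take 3.8 kcal/mol off the electronic reaction energy and keep a margin of 1.4 kcal/mol. In this one class 107 steps are counted: median correction -4.1 kcal/mol, four fifths of them between -4.4 kcal/mol and -3.2 kcal/mol; this step's own correction lies inside that range. The class's rule gives a further step's reaction energy with zero-point energy as its electronic reaction energy less 4.1 kcal/mol, give or take 0.9 kcal/mol (how far that range reaches from its median); the two margins come from how far the corrections scatter; the error of the level itself is in neither. Worked on this step, the rule by the count of molecules gives 11.8 kcal/mol; computed: 11.4 kcal/mol; 0.4 kcal/mol apart, inside the count's margin of 1.4 kcal/mol. The class's rule yields 15.6 kcal/mol less 4.1 kcal/mol, that is 11.5 kcal/mol, and leaves 0.1 kcal/mol to the computed 11.4 kcal/mol: inside the class's margin of 0.9 kcal/mol; here the class's rule comes nearer. This step's electronic reaction energy is better taken from ωB97M-V/def2-TZVP, which on the same geometries gives +9.2 kcal/mol.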